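Two groups stand on the ring in `CC(=O)O[C:6]1=[CH:5][C@H:3]([SiH3:4])[CH:9]=[CH:1]1>>CC(=O)O[C:6]1=[CH:1][C@@H:9]([SiH3:4])[CH:3]=[CH:5]1`: a silyl group, its silicon labelled Si4, on C3, and an acetoxy group on C6. As drawn, from left to right, this step is a [1,5]-sigmatropic shift of a silyl group around a cyclopentadiene ring. The reactant, `CC(=O)O[C:6]1=[CH:5][C@H:3]([SiH3:4])[CH:9]=[CH:1]1`, has a ring of five carbons, running from C6 through C5, C3, C9 and C1 back to C6. Its double bonds lie between C6 and C5 and between C9 and C1, which leaves C3 as the one saturated ring carbon. C3 bears the silyl group and one hydrogen, and these two substituents with the ring bonds to C5 and C9 make it a stereocentre. C9 stands next to C3 and bears one hydrogen, as do C5 and C1. The acetoxy group is joined through its oxygen to C6, the ring carbon bonded to C5 and C1 and to neither C3 nor C9; none of the bonds inside that group changes. Silicon passes between adjacent ring carbons: Si4-C3 breaks and Si4-C9 forms. In the same step C3-C5 rises to a double bond, C1-C6 rises to a double bond, C9-C1 drops to a single bond, and C6-C5 drops to a single bond. In the product, `CC(=O)O[C:6]1=[CH:1][C@@H:9]([SiH3:4])[CH:3]=[CH:5]1`, the saturated ring carbon is C9, which now bears the silyl group beside its hydrogen, and C3 keeps only its hydrogen. The acetoxy group stays on C6. Drawn without labels, the product has the constitution of the reactant, with the opposite stereo mark at the carbon that bears silicon: the two are mirror images. The geometries come from B3LYP-D3(BJ)/def2-SVP; the barriers, electronic energies in the gas phase, count from the reactant at its lowest located minimum. -0.2 kcal/mol: by so much this step's barrier moves from B3LYP-D3(BJ)/def2-SVP, 15.9 kcal/mol, to B3LYP-D3(BJ)/def2-TZVP, 15.7 kcal/mol. Of its class 212 steps are computed alike: for them that move has a median of -0.1 kcal/mol, and eight of ten lie between -0.5 kcal/mol and +0.3 kcal/mol: this step lies inside that span. Between B3LYP-D3(BJ)/def2-SVP and B3LYP-D3(BJ)/def2-TZVP the class's median move is small, -0.1 kcal/mol: on a next step of this class computed alike it is the allowance that counts: 0.4 kcal/mol around the barrier at B3LYP-D3(BJ)/def2-SVP with the median added, as in eight of ten or more of these steps. For this step too the sum came within the allowance: 15.8 kcal/mol, 0.1 kcal/mol from its barrier at B3LYP-D3(BJ)/def2-TZVP.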